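How much does it cost to get from the left side of this reaction to the right side: `CC(C)(C)[CH2:3][C:6][O:5]C>>CC(C)(C)/[CH:3]=[CH:6]/[O:5]C`? As drawn, from left to right, this step is a 1,2-shift of hydrogen in a singlet carbene. Start with what the drawing itself says. On the left, C6 carries two groups only: the methoxy oxygen O5 and the carbon C3. It bears no hydrogen. C3 carries a tert-butyl group, H3 and one further hydrogen. On the right, the former H3 stands on C6, while the tert-butyl group stays on C3 and the methoxy group stays on C6. So H3-C6 forms, H3-C3 breaks, and C3-C6 rises to a double bond.

What has to be known beyond the drawing? Where does H3 sit at the top of the path, between its old carbon and its new one? What happens meanwhile in the bonds among the heavy atoms? How is charge shared among the three atoms involved?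

Begin with the moving hydrogen. Its two bonds need reference points, and the optimised structures supply them: H3-C3 measuring 1.11 Å at the reactant end of the path and H3-C6 measuring 1.09 Å at the product end of the path. Between these ends stands the saddle point, with H3-C6 at 1.31 Å and H3-C3 at 1.35 Å at the transition state.

A length is one measure of a bond, and bond order is another. The bond orders are of Wiberg's kind, in the IAO basis and the charges are IAO charges, at B3LYP-D3(BJ)/def2-SVP. In these terms, H3-C6 stands at 49% of its change in bond order at the transition state, and H3-C3 stands at 53% of its change in bond order. Where, then, does the saddle point lie between reactant and product? On average the two forming and breaking bonds stand at 51% of their change in bond order, and the saddle point is central. Does the path pause anywhere on the way? The path has a single stage.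

Now the heavy atoms. The carbon-carbon bond has to end up double, so what does it carry at the saddle point? The calculation finds C3-C6 with a bond order of 1.44 at the transition state, and beside it stands O5-C6 with a bond order of 1.18.

And the charges, atom by atom? For the carbon that H3 leaves, the path runs from -0.27 e on C3 at the reactant end of the path to -0.16 e on C3 at the transition state. For the carbon that H3 reaches, it runs from -0.01 e on C6 at the reactant end of the path to -0.12 e on C6 at the transition state. The hydrogen itself runs from 0.12 e on H3 at the reactant end of the path to 0.21 e on H3 at the transition state.

That leaves the opening question, and an energy needs its terms. Here the level is M06-2X/def2-TZVP//B3LYP-D3(BJ)/def2-SVP in the gas phase, energies are told in free energy (harmonic, 1 M) and a barrier is measured from the minimum at the reactant end of the path, save where something else is named. The passage of H3 from C3 to C6 meets a barrier that comes to 19.8 kcal/mol in free energy (harmonic, 1 M) above the minimum at the reactant end of the path at M06-2X/def2-TZVP//B3LYP-D3(BJ)/def2-SVP in the gas phase. And where does the step end? It closes with a -46.3 kcal/mol reaction energy in free energy (harmonic, 1 M) between the minima at the two ends of the path at M06-2X/def2-TZVP//B3LYP-D3(BJ)/def2-SVP in the gas phase.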